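Take the bonds that have to be made and broken, and read their atom labels off the reaction as drawn: `O=[N+]([O-])c1cccc(-c2cc[c:1](-[c:9]3[n:4][o:3][c:2](=O)[o:8]3)cc2)c1>>O=[C:2]=[O:3].O=[N+]([O-])c1cccc(-c2cc[c:1]([N:4]=[C:9]=[O:8])cc2)c1`. As drawn, from left to right, this step is a loss of carbon dioxide from a dioxazolone to an isocyanate (the Lossen type).

What do you have on the left? One molecule, and it carries a five-membered dioxazolone ring. Read round that ring and you find C9, N4, O3, C2 and O8, and then C9 again. C2 is the carbonyl carbon of the ring: it bears an unlabelled oxygen outside the ring by a double bond, and it is tied to O3 and to O8 by single bonds. C9 bears a double bond to N4, a single bond to O8, and one substituent outside the ring, C1. And what is C1? It is a carbon of a benzene ring. Para to C1 on that ring stands another benzene ring, and this one has a nitro group meta to the link between the two rings, drawn with a formal plus on nitrogen and a formal minus on one oxygen.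

Which bonds change? One bond forms: C1-N4. Three break: C1-C9, N4-O3 and C2-O8. Two further bonds change their order: C9-O8 rises to a double bond, and O3-C2 rises to a double bond.

What stands on the right? Two molecules, and the ring of the reactant is gone. C2 now bears O3 and its carbonyl oxygen, each by a double bond: that is carbon dioxide. N4 now bears C1 and keeps its double bond to C9, and C9 bears O8 by a double bond: an isocyanate group on the benzene ring.

Counted from the reactant at its lowest located minimum; in this class one molecule passes through the saddle point; all at B3LYP-D3(BJ)/def2-SVP in the gas phase, the geometries and harmonic frequencies too. The energy that vibrations keep at absolute zero, the zero-point energy, differs between starting point and saddle point: that difference is added. In electronic energy 42.3 kcal/mol, with zero-point energy 39.0 kcal/mol: this reaction's correction comes to -3.3 kcal/mol. Over 233 counted reactions of the class: a median of -3.2 kcal/mol, -3.3 kcal/mol to -3.0 kcal/mol for four in five. Taking 3.2 kcal/mol off the electronic barrier of each of these reactions gave the one with zero-point energy to within 0.2 kcal/mol in at least four cases in five: the margin to keep. What the median correction gives here, 39.1 kcal/mol, misses the computed 39.0 kcal/mol by 0.1 kcal/mol: inside the margin.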